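The question: which bonds change in `COc1c[cH:8][cH:2][cH:1][c:3]1[O:7][CH2:6][CH:9]=[CH2:10]>>COC1=C[CH:8]=[CH:2][C@@H:1]([CH2:10][CH:9]=[CH2:6])[C:3]1=[O:7]`, and how high is the barrier of this step? C1-C10 forms and O7-C6 breaks, so the allyl chain leaves the oxygen and ends up on ring carbon C1. In `[CH2:10]=[CH:9][CH2:6][O:7][c:3]1[cH:1][cH:2][cH:8]cc1OC` the chain runs O7, C6, C9, C10, with C6 as the methylene on oxygen and a double bond between C9 and C10, and C10 is the terminal methylene. O7 is bonded to C3 of the six-membered carbon ring, C1 is the neighbour of C3 that bears a hydrogen, and the other neighbour of C3 bears the methoxy group. Read as a chain, C10, C9, C6, O7, C3 and C1 are six atoms in a row, and the bond that forms between its two ends is C1-C10.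

On the oxygen side, C3-O7 rises to a double bond, and C3 is a ketone carbon in `[CH2:6]=[CH:9][CH2:10][C@@H:1]1[CH:2]=[CH:8]C=C(OC)[C:3]1=[O:7]`. Along the chain, C6-C9 rises to a double bond and C9-C10 drops to a single bond, so C6 is now the terminal methylene and C10 is the carbon attached to the ring. In the ring, C1-C3 and C1-C2 drop to single bonds and C2-C8 rises to a double bond. C1 then carries its hydrogen and the allyl chain on four single bonds and is a stereocentre, and the ring is a cyclohexadienone with the ketone at C3. The methoxy group carries no label, and it stands on the ring carbon next to the ketone in the product as well.

All eight changes belong to the same step. At its saddle point six of the eight labelled atoms, O7, C6, C9, C10, C1 and C3, form a ring in a boat shape, and C1-C2 and C2-C8 lie outside it. How high is that saddle point?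

Each number in a solvent rests on single points at the gas-phase geometries, in electronic energy at B3LYP-D3(BJ)/def2-SVP, and is set against the gas phase; the barrier is counted from the minimum at the reactant end of the path; up to 0.5 kcal/mol counts as about the same. For this step the calculation finds a barrier of 33.8 kcal/mol in the gas phase. In the conductor-like model acetonitrile lowers the barrier by 1.5 kcal/mol and toluene lowers it by 0.8 kcal/mol. In SMD acetonitrile lowers the barrier by 1.4 kcal/mol and toluene lowers it by 0.6 kcal/mol. For each solvent the two continuum models, the conductor-like one and SMD, give barriers within 0.5 kcal/mol of each other. By charge is meant the IAO charge. The labelled atoms are the ring carbons C1, C2, C3 and C8, the ether oxygen O7 and the allyl carbons C6, C9 and C10, and at them C1-C10 forms, O7-C6 breaks, C3-O7, C6-C9 and C2-C8 rise to double bonds, and C9-C10, C1-C3 and C1-C2 drop to single bonds. The labelled atoms bear 0.24 e more charge, whatever its sign, at the transition state than at the reactant end of the path. Of every 100 steps computed alike whose labelled atoms bear over 0.10 e more charge, signs aside, at the transition state, acetonitrile in the conductor-like model lowers the barrier in 62, leaves it about the same in 21 and raises it in 17: this step is one of the 62 with the lower barrier; in SMD acetonitrile lowers this step's barrier. On the same geometries the more reliable ωB97M-V/def2-TZVP gives this step a gas-phase barrier of 42.7 kcal/mol.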